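`CC/[C:9](=[C:5](\C)[CH-:6][N+:7](C)=[CH2:2])[CH3:10]`

H10-C10 has to break and H10-C2 has to form in `CC/[C:9](=[C:5](\C)[CH-:6][N+:7](C)=[CH2:2])[CH3:10]>>CC[C:9](/[C:5](C)=[CH:6]\[N:7](C)[CH3:2])=[CH2:10]`. The step drawn here, read from left to right, is a [1,6] shift of hydrogen from a methyl group, cis to the dipole on the far carbon of the vinyl group, to the methylene end of a vinyl azomethine ylide, giving an N-methyl-1-aminodiene. Reading the labels: C10 is the methyl carbon on C9, C2 is the methylene carbon on N7, and H10 travels between the two. As drawn, C6 carries the formal negative charge and N7 the formal positive charge, and the product carries neither. The hydrogen's move comes with a redrawing of the chain: C10-C9 rises to a double bond, C5-C6 rises to a double bond, C9-C5 drops to a single bond and N7-C2 drops to a single bond. In the product C2 is a methyl group on N7, and C10 is a methylene end on C9.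

Open questions for these notes: how high is the saddle point for this hydrogen shift, and what do the barrier and the reaction energy come to at each level? Setting first: the saddle point and the minima on both sides were optimised at B3LYP-D3(BJ)/def2-SVP in the gas phase, and every other level here is a single point on those geometries. Here the level is B3LYP-D3(BJ)/def2-SVP in the gas phase, energies are told in electronic energy and a barrier is measured from the reactant at its lowest located minimum, save where something else is named.

The hydrogen shift has a barrier of 3.7 kcal/mol above the reactant at its lowest located minimum, in electronic energy at B3LYP-D3(BJ)/def2-SVP in the gas phase. Across the whole step the calculation finds a reaction energy of -21.9 kcal/mol between the reactant and the product, each at its lowest located minimum, in electronic energy at B3LYP-D3(BJ)/def2-SVP in the gas phase.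

Now the other levels, one at a time, beginning with the same functional and basis set minus the dispersion term. What does B3LYP/def2-SVP give? On those geometries the calculation puts a barrier of 3.9 kcal/mol above the reactant at its lowest located minimum, in electronic energy at B3LYP/def2-SVP//B3LYP-D3(BJ)/def2-SVP in the gas phase. The whole step there has a reaction energy of -22.1 kcal/mol between the reactant and the product, each at its lowest located minimum, in electronic energy at B3LYP/def2-SVP//B3LYP-D3(BJ)/def2-SVP in the gas phase. For the dispersion term itself, at B3LYP-D3(BJ)/def2-SVP, in electronic energy, the D3(BJ) dispersion term moves the barrier, counted from the reactant at its lowest located minimum, by 0.2 kcal/mol: the two values count as about the same.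

Next, a change of basis set: what do the numbers come to at B3LYP-D3(BJ)/6-31G(d)? This single point carries a barrier of 3.7 kcal/mol above the reactant at its lowest located minimum, in electronic energy at B3LYP-D3(BJ)/6-31G(d)//B3LYP-D3(BJ)/def2-SVP in the gas phase. Its counterpart for the whole step is a reaction energy of -23.1 kcal/mol between the reactant and the product, each at its lowest located minimum, in electronic energy at B3LYP-D3(BJ)/6-31G(d)//B3LYP-D3(BJ)/def2-SVP in the gas phase. As for the shift against the geometry's own level, going from B3LYP-D3(BJ)/def2-SVP to B3LYP-D3(BJ)/6-31G(d)//B3LYP-D3(BJ)/def2-SVP, in electronic energy in the gas phase, moves the barrier, counted from the reactant at its lowest located minimum, by 0.0 kcal/mol: the two values count as about the same.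

Then a change of functional, basis set kept. What about PBE0-D3(BJ)/def2-SVP? That single point holds a barrier of 2.2 kcal/mol above the reactant at its lowest located minimum, in electronic energy at PBE0-D3(BJ)/def2-SVP//B3LYP-D3(BJ)/def2-SVP in the gas phase. The whole step has a reaction energy of -22.0 kcal/mol between the reactant and the product, each at its lowest located minimum, in electronic energy at PBE0-D3(BJ)/def2-SVP//B3LYP-D3(BJ)/def2-SVP in the gas phase. Against the geometry's own level, going from B3LYP-D3(BJ)/def2-SVP to PBE0-D3(BJ)/def2-SVP//B3LYP-D3(BJ)/def2-SVP, in electronic energy in the gas phase, lowers the barrier, counted from the reactant at its lowest located minimum, by 1.5 kcal/mol.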